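Look at the drawing before anything else: `CCC(=O)c1ccc[n:2][c:7]1[N:1]=[N+:9]=[N-:4]>>CCC(=O)c1ccc[n:2]2[c:7]1[n:1][n:9][n:4]2`. As drawn, from left to right, this step is an azide-tetrazole ring closure. What sits on the reacting atoms? Start at C7, a carbon of a pyridine ring. It carries the azide chain through N1, and it has two neighbours in the ring: N2, the ring nitrogen, and a ring carbon that bears a propanoyl group, a ketone with an ethyl group on its carbonyl carbon. The other three ring positions carry hydrogen. So you have the azide and the ketone on adjacent ring carbons, and the azide right next to the ring nitrogen.

How does the chain run? From C7 you go to N1, then to N9, then to N4. The drawing puts double bonds along it, with N9-N4 as one of them, a formal positive charge on N9 and a formal negative charge on N4. N2 is bonded to two ring atoms in the reactant, C7 and a ring carbon bearing hydrogen.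

Which atoms have to meet? You need the terminal nitrogen N4 and the ring nitrogen N2: the N2-N4 bond forms. Does anything break? As drawn, no bond is lost in this step. C7-N1, drawn single in the reactant, gains double-bond character, and N1-N9, drawn double, loses some. The product holds a new five-membered ring of N2, C7, N1, N9 and N4, which shares N2 and C7 with the six-membered ring. N2 now bears three ring bonds, and the formal charges of the azide are gone. Gas phase, electronic energies, barriers from the reactant at its lowest located minimum; the geometries come from B3LYP-D3(BJ)/def2-SVP. At B3LYP-D3(BJ)/def2-SVP this step's barrier is 19.0 kcal/mol, at B3LYP-D3(BJ)/def2-TZVP 19.1 kcal/mol: a move by +0.1 kcal/mol. The 355 steps of its class computed alike show -0.1 kcal/mol in the median for that change, eight of ten between -0.5 kcal/mol and +0.7 kcal/mol: this step lies inside that span. The class's median move, -0.1 kcal/mol, is small: what counts on a next step of this class computed alike is the allowance: the barrier at B3LYP-D3(BJ)/def2-SVP with the median added came within 0.8 kcal/mol of the barrier at B3LYP-D3(BJ)/def2-TZVP in eight of ten or more of these steps. Held against this step: the sum, 18.9 kcal/mol, lies 0.2 kcal/mol from the barrier at B3LYP-D3(BJ)/def2-TZVP, 19.1 kcal/mol: inside the allowance.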